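Which way round does `CC(C)=[S+][O-]` add to the alkyne `C#CC(C)C`, and what does each way cost?

Let us take it slowly and begin with the drawings. In `C[C:5](C)=[S+:9][O-:6]` the carbon C5 carries two methyl groups and is double-bonded to the sulfur S9. That sulfur carries the formal positive charge, and the oxygen O6 on it carries the formal negative charge. In `CC(C)[C:1]#[CH:8]` the carbon C1 carries the isopropyl group, C8 carries a single hydrogen, and a triple bond joins the two.

C5 and O6 are the ends that reach out to the alkyne, and the alkyne has two carbons to offer, so two pairings are possible. One pairing is `C[C:5](C)=[S+:9][O-:6].CC(C)[C:1]#[CH:8]>>CC(C)[C:1]1=[CH:8][C:5](C)(C)[S:9][O:6]1`: here C5-C8 and O6-C1 form, which puts the substituted carbon at oxygen. The other pairing is `C[C:5](C)=[S+:9][O-:6].CC(C)[C:1]#[CH:8]>>CC(C)[C:1]1=[CH:8][O:6][S:9][C:5]1(C)C`: here C5-C1 and O6-C8 form, which puts the substituted carbon at carbon. Each product has a five-membered ring holding C5, S9, O6, C1 and C8. On either path C5-S9 drops to a single bond, and the triple bond of the alkyne becomes a double bond.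

What would one guess from these drawings alone? The forecaster reasoned that the two methyl groups on C5 would sit badly beside the branched isopropyl group on C1. The forecaster thought that the small oxygen O6 could take C1 at small cost. The forecaster reasoned that O6 would be the electron-rich end and C5 the electron-poor end. The forecaster argued that the filled orbital of the alkyne would sit mainly on C8 and the empty one on C1, which would pair C5 with C8 and O6 with C1. The forecaster expected that the path with the substituted carbon at oxygen would have the lower barrier. The forecaster judged that the gap would be clear but not large.

The level is ωB97M-V/def2-TZVP//B3LYP-D3(BJ)/def2-SVP in the gas phase and the energies are given in electronic energy, unless something else is named; a barrier is counted from the separated molecules. On the order of the two barriers, the blind forecast that the substituted carbon at oxygen path would have the lower barrier holds: the barrier in electronic energy above the separated molecules at ωB97M-V/def2-TZVP//B3LYP-D3(BJ)/def2-SVP in the gas phase on the substituted carbon at oxygen path, 22.5 kcal/mol, is lower than that on the substituted carbon at carbon path, 25.8 kcal/mol. The blind forecast of 2.5 kcal/mol for the gap by which the substituted carbon at oxygen path would lie below the other, both barriers taken in electronic energy above the separated molecules at ωB97M-V/def2-TZVP//B3LYP-D3(BJ)/def2-SVP in the gas phase, came out 0.8 kcal/mol too small, which counts as a hit.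

Now walk along each path to its transition state. By bond order is meant the Wiberg bond order in the IAO basis, by charge the IAO charge, at B3LYP-D3(BJ)/def2-SVP. With that settled, we can ask how far each new bond has come. C5-C8 stands at 37% of its change in bond order at the transition state of the substituted carbon at oxygen path, and O6-C1 stands at 23% of its change in bond order. Turning to the rival pairing, C5-C1 stands at 32% of its change in bond order at the transition state of the substituted carbon at carbon path, and O6-C8 stands at 31% of its change in bond order. C5-C1 and O6-C8 are about equally far along at the transition state of the substituted carbon at carbon path. As for the place of the saddle point along the way, the transition state is early in both paths.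

Set the two barriers side by side once more. The barrier in electronic energy above the separated molecules at ωB97M-V/def2-TZVP//B3LYP-D3(BJ)/def2-SVP in the gas phase of the substituted carbon at oxygen path lies 3.3 kcal/mol below that of the substituted carbon at carbon path. Of the two pairings, the substituted carbon at oxygen path is favoured over the substituted carbon at carbon path, of the paths computed. Next, look at the far end of the reaction, the two ring products. The reaction energy in electronic energy between the separate, relaxed molecules of the two sides at ωB97M-V/def2-TZVP//B3LYP-D3(BJ)/def2-SVP in the gas phase on the substituted carbon at oxygen path, -49.6 kcal/mol, is lower than that on the substituted carbon at carbon path, -44.5 kcal/mol. There is also a second pair of barriers to look at. The barrier in electronic energy above the separated molecules at B3LYP-D3(BJ)/def2-SVP in the gas phase on the substituted carbon at carbon path, 15.7 kcal/mol, is higher than that on the substituted carbon at oxygen path, 12.5 kcal/mol.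

Last come the charges at the two saddle points, atom by atom. Start with the carbon end of the partner that brings sulfur: the charge on C5 at the transition state of the substituted carbon at carbon path, -0.10 e, and that at the transition state of the substituted carbon at oxygen path, -0.09 e, are about the same. For the two alkyne carbons, taken pairing by pairing, the calculation has -0.27 e on C8 at the transition state of the substituted carbon at oxygen path alongside 0.06 e on C1. For the rival pairing it has -0.10 e on C1 at the transition state of the substituted carbon at carbon path alongside -0.14 e on C8. Then comes the oxygen end: the charge on O6 at the transition state of the substituted carbon at carbon path, -0.69 e, is more positive than that at the transition state of the substituted carbon at oxygen path, -0.74 e.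

Does the barrier go along with the charge on O6?

In this pair the lower barrier in electronic energy above the separated molecules at ωB97M-V/def2-TZVP//B3LYP-D3(BJ)/def2-SVP in the gas phase goes with the more negative charge on O6 at the transition state.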